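To the forecaster, the first thing in `C/[N+:2]([CH2-:6])=[CH:4]\[C:7](C)=O.[CH:5]#[CH:3]>>C[N:2]1[CH2:6][CH:3]=[CH:5][C@H:4]1[C:7](C)=O` was the difference between the two carbon ends of the left-hand molecule. C6 is a bare methylene with a formal minus charge, and C4 carries the acetyl group. Between them stands N2, with its formal plus charge and its methyl group.

As drawn, from left to right, this step is a 1,3-dipolar cycloaddition of an azomethine ylide to an alkyne.

Partner A is `[CH2-:6]/[N+:2](C)=[CH:4]/[C:7](C)=O`, which bears N2, C4, C6 and C7, and partner B is `[CH:5]#[CH:3]`, which bears C3 and C5. C5 and C3 are the two carbons of the triple bond. The bonds C4-C5 and C6-C3 form, the double bond N2-C4 becomes a single bond, and the triple bond C5-C3 ends up as a double bond. The product `CC(=O)[C@@H]1C=CCN1C` holds a five-membered ring.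

The forecaster reasoned that the ylide alone should decide how this goes, with acetylene carrying no substituent. It thought that C6 would hold the nucleophilic charge. It expected the acetyl group to drain electron density from C4 by conjugation. The forecaster concluded that C6 should lead the attack on the alkyne. At the transition state, C6-C3 was expected to be the shorter of the two forming bonds, with C4-C5 lagging.

The forecaster argued that turning two pi systems into two sigma bonds and a ring should set free a great deal of energy. It inferred an early transition state from this, with both forming bonds still long. The barrier was thought to carry two burdens. The forecaster reasoned that the acetyl group should raise the barrier by stabilising the dipole. It also expected a large entropic cost in free energy from bringing two molecules together.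

Now to the energies. Unless the sentence names something else, read every energy as free energy (low modes after Grimme, 1 M) at PBE0-D3(BJ)/def2-TZVP on geometries from B3LYP-D3(BJ)/def2-SVP in the gas phase and every barrier as measured from the separated molecules.

Start with the whole step: the calculation finds a -63.8 kcal/mol reaction energy between the separate, relaxed molecules of the two sides, in free energy (low modes after Grimme, 1 M) at PBE0-D3(BJ)/def2-TZVP//B3LYP-D3(BJ)/def2-SVP in the gas phase. For the climb to the transition state, the computed path has a 10.1 kcal/mol barrier above the separated molecules, in free energy (low modes after Grimme, 1 M) at PBE0-D3(BJ)/def2-TZVP//B3LYP-D3(BJ)/def2-SVP in the gas phase. The blind forecast of 21.0 kcal/mol for the barrier in free energy (low modes after Grimme, 1 M) above the separated molecules at PBE0-D3(BJ)/def2-TZVP//B3LYP-D3(BJ)/def2-SVP in the gas phase turned out 10.9 kcal/mol too high.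

Next comes the geometry of the saddle point. It has the s-cis shape, the oxygen of the carbonyl group on C4 lying on the same side of its bond to C4 as the double bond to N2. The optimised structure has C4-C5 measuring 2.49 Å at the transition state. The forecast of 2.40 Å for C4-C5 turned out 0.09 Å too short, which counts as a hit. At the methylene end, the same structure shows C6-C3 measuring 2.31 Å. The forecast of 2.20 Å for C6-C3 turned out 0.11 Å too short, which counts as a hit. In the finished ring the calculation has C4-C5 measuring 1.53 Å at the product end of the path and C6-C3 measuring 1.52 Å.

Now the frontier orbitals of the two molecules. Partner A brings the HOMO of partner A at -5.2 eV at B3LYP-D3(BJ)/def2-SVP and the LUMO of partner A at -1.5 eV at B3LYP-D3(BJ)/def2-SVP. Partner B brings the HOMO of partner B at -8.0 eV at B3LYP-D3(BJ)/def2-SVP and the LUMO of partner B at 1.0 eV at B3LYP-D3(BJ)/def2-SVP. Across the pair, the gap from the HOMO of partner A to the LUMO of partner B at B3LYP-D3(BJ)/def2-SVP, 6.2 eV, is smaller than the gap from the HOMO of partner B to the LUMO of partner A at B3LYP-D3(BJ)/def2-SVP, 6.5 eV.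

The remaining numbers describe electrons and bonding. Bond orders are Wiberg bond orders in the IAO basis and charges are IAO charges, at B3LYP-D3(BJ)/def2-SVP. Between the two molecules, partner A has given up 0.10 e of charge at the transition state, and partner B has taken up 0.10 e of charge at the transition state. Along the path the bonds change in one stage. The new bonds stand at a bond order of 0.21 for C4-C5 at the transition state and a bond order of 0.28 for C6-C3. Among the bonds already present, the saddle point has a bond order of 2.66 for C5-C3, a bond order of 1.16 for C4-C7 and a bond order of 1.39 for C6-N2. In terms of progress, C4-C5 has covered 22% of the way to its product bond order, and C6-C3 has covered 28% of the way to its product bond order. The two forming bonds have made 25% of their change in bond order on average. As for the look of this saddle point, the blind forecast that the transition state would be early holds: this is an early transition state.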